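On seeing `[CH2:7]=[N:5]C` and `C=[CH:1][N:9](N)O`, the forecaster thought of a four-centre exchange in which the imine double bond is inserted into the bond between the vinyl carbon and its nitrogen. What do the drawn structures themselves say? In the reactants N5 and C7 share a double bond, N5 carries a methyl group, and C1 is the vinyl carbon bonded to N9, which bears an amino and a hydroxy group. In the product `C=[CH:1][N:5](C)[CH2:7][N:9](N)O` N5 is bonded to C1, and C7 sits as a methylene group between N5 and N9. So C7-N9 forms, N5-C1 forms, N9-C1 breaks, and C7-N5 drops to a single bond.

How high should the barrier be? The forecaster reasoned that a four-membered arrangement between two neutral closed-shell molecules would have poor orbital overlap. It reasoned that a fairly strong bond between an unsaturated carbon and nitrogen would have to be given up as well. Some relief was expected from the lone pair on N5 as a nucleophile and from the vinyl group, which could take up charge at its terminal carbon. The forecaster argued that the two heteroatom substituents on N9 would make it a better leaving group, and that iminium character at C7 would draw the departing nitrogen in. The forecaster judged that substitution at an unactivated vinyl carbon with charge separation would remain costly, so the barrier was expected to be high.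

What about the geometry? The forecaster pictured N9-C1 as substantially stretched at the transition state. The C7-N9 contact was expected to be long still, since the forecaster thought that it would close by collapse of an ion-pair-like arrangement. With one bond largely broken and the other new bond short of complete, the forecaster concluded that the transition state would be central.

The saddle point and the energies are the RGD1 data set's: electronic energies at B3LYP-D3/TZVP in the gas phase, each side as the set optimised it, each molecule on its own. The set assigned the saddle point to this reaction with a trained classifier and reports no path followed from it at a DFT level. Bond orders (Wiberg, IAO basis) and IAO charges are ours, at B3LYP-D3(BJ)/def2-SVP on the set's geometries.

What has to be known before anything else is where the four reacting atoms stand. They form a ring of four atoms at the saddle point. The new contact between the imine carbon and the hydroxylamine nitrogen comes out as C7-N9 at 1.56 Å at the transition state. On this distance, the forecast of 2.30 Å for C7-N9 was 0.74 Å too long. Which number speaks for the bond that is given up? The optimised structure has N9-C1 at 1.57 Å. The forecast of 2.00 Å for N9-C1 was 0.43 Å too long. The remaining side of the ring is the bond from the imine nitrogen to the vinyl carbon: N5-C1 at the transition state, 1.91 Å, is longer than C7-N9, 1.56 Å.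

Lengths are one measure; what do the bond orders add? The analysis assigns a bond order of 0.80 for C7-N9 at the transition state and a bond order of 0.80 for N9-C1. The former double bond shows a bond order of 1.13 for C7-N5. How far has each changing bond come between the reactant picture and the product picture? For the two new bonds, C7-N9 stands at 81% of its change in bond order at the transition state, and N5-C1 stands at 41% of its change in bond order. For the bond that breaks, N9-C1 stands at 28% of its change in bond order. Averaged, the three forming and breaking bonds have made 50% of their change in bond order on average. As to the look of the saddle point as a whole, the blind forecast that the transition state would be central holds: the transition state is central.

Only the energies remain to be asked for. How do the two sides compare? The calculation finds a reaction energy of -21.3 kcal/mol. For the back reaction there is a reverse barrier above the product that comes to 76.6 kcal/mol. And how high is the saddle point in the forward direction? The data set's energies yield a 55.3 kcal/mol barrier above the separate reactants. Against that figure, the blind forecast of 60.0 kcal/mol for the barrier was 4.7 kcal/mol too high.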